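`FC(F)(F)[C:1]#[N+:2][O-:6].COC(=O)C1=CC(=O)[CH:4]=[CH:7]C1=O`

The ring to look at has five atoms at the saddle point: C1, N2, O6, C4 and C7. In `FC(F)(F)[C:1]#[N+:2][O-:6]` the carbon C1 carries the trifluoromethyl group and is triply bonded to N2, which holds O6. In `COC(=O)C1=CC(=O)[CH:4]=[CH:7]C1=O` the carbons C4 and C7 each carry one hydrogen and share a ring double bond, while the other ring double bond carries the ester group. The step drawn here, read from left to right, is a 1,3-dipolar cycloaddition of a nitrile oxide to an alkene. Two bonds form, C1-C7 and O6-C4. C7-C4 drops to a single bond. In the product `COC(=O)C1=CC(=O)[C@@H:4]2[O:6][N:2]=[C:1](C(F)(F)F)[C@@H:7]2C1=O`, C1-N2 is drawn as a double bond.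

The saddle point and the minima on both sides were optimised at B3LYP-D3(BJ)/def2-SVP, and every other level here is a single point on those geometries. How high is the saddle point above the two separate molecules? How much energy does the step give off? And how far does each answer differ from level to level?

Unless something else is named, an energy here is an electronic energy at B3LYP-D3(BJ)/def2-SVP in the gas phase, and a barrier is counted from the separated molecules. The step has a barrier of 4.4 kcal/mol in electronic energy above the separated molecules at B3LYP-D3(BJ)/def2-SVP in the gas phase. Next comes a barrier of 8.2 kcal/mol in electronic energy above the separated molecules at M06-2X/6-31G(d)//B3LYP-D3(BJ)/def2-SVP in the gas phase. Two of the levels share a method and differ in basis set. The first of this pair gives a barrier of 8.1 kcal/mol in electronic energy above the separated molecules at ωB97X-D/def2-SVP//B3LYP-D3(BJ)/def2-SVP in the gas phase. The second gives a barrier of 12.2 kcal/mol in electronic energy above the separated molecules at ωB97X-D/def2-TZVP//B3LYP-D3(BJ)/def2-SVP in the gas phase. The last level uses the basis set of that second one and gives a barrier of 9.4 kcal/mol in electronic energy above the separated molecules at ωB97M-V/def2-TZVP//B3LYP-D3(BJ)/def2-SVP in the gas phase.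

Now the far end of the step, the relaxed product against the relaxed reactants. The calculation starts from a -39.0 kcal/mol reaction energy in electronic energy between the separate, relaxed molecules of the two sides at B3LYP-D3(BJ)/def2-SVP in the gas phase. Next stands a -49.5 kcal/mol reaction energy in electronic energy between the separate, relaxed molecules of the two sides at M06-2X/6-31G(d)//B3LYP-D3(BJ)/def2-SVP in the gas phase. The pair sharing a method has a -46.2 kcal/mol reaction energy in electronic energy between the separate, relaxed molecules of the two sides at ωB97X-D/def2-SVP//B3LYP-D3(BJ)/def2-SVP in the gas phase and a -41.0 kcal/mol reaction energy in electronic energy between the separate, relaxed molecules of the two sides at ωB97X-D/def2-TZVP//B3LYP-D3(BJ)/def2-SVP in the gas phase. The last level gives a -46.6 kcal/mol reaction energy in electronic energy between the separate, relaxed molecules of the two sides at ωB97M-V/def2-TZVP//B3LYP-D3(BJ)/def2-SVP in the gas phase.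

That leaves the gap between each level and the one that supplied the geometries, taken in the same order. Set against B3LYP-D3(BJ)/def2-SVP, M06-2X/6-31G(d)//B3LYP-D3(BJ)/def2-SVP raises the barrier, counted from the separated molecules, by 3.7 kcal/mol, both in electronic energy in the gas phase. For the pair sharing a method, set against B3LYP-D3(BJ)/def2-SVP, ωB97X-D/def2-SVP//B3LYP-D3(BJ)/def2-SVP raises the barrier, counted from the separated molecules, by 3.7 kcal/mol, both in electronic energy in the gas phase. With its partner, set against B3LYP-D3(BJ)/def2-SVP, ωB97X-D/def2-TZVP//B3LYP-D3(BJ)/def2-SVP raises the barrier, counted from the separated molecules, by 7.8 kcal/mol, both in electronic energy in the gas phase. Finally, set against B3LYP-D3(BJ)/def2-SVP, ωB97M-V/def2-TZVP//B3LYP-D3(BJ)/def2-SVP raises the barrier, counted from the separated molecules, by 5.0 kcal/mol, both in electronic energy in the gas phase.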